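`C[N:10]=[C:8]=[N:6]C1OCCO1.C[C:9](=[O:1])[OH:7]`

Which bonds have to be made and broken? Look for N10-H7, C8-O1 and O7-H7 in the reaction as drawn: `C[N:10]=[C:8]=[N:6]C1OCCO1.C[C:9](=[O:1])[OH:7]>>C[NH:10]/[C:8](=[N:6]/C1OCCO1)[O:1][C:9](C)=[O:7]`. The step drawn here, read from left to right, is an addition of a carboxylic acid to a carbodiimide over a ring of six, giving the O-acylisourea. On the left you have two molecules. The carbodiimide `C[N:10]=[C:8]=[N:6]C1OCCO1` is a chain of N10, C8 and N6 joined by two double bonds. N10 carries a methyl group and N6 a cyclic acetal carbon. That carbon belongs to a ring of five atoms, with two oxygens flanking it. The partner `C[C:9](=[O:1])[OH:7]` is acetic acid, with O1 double-bonded to C9 and H7 on O7. And on the right? One molecule stands there, `C[NH:10]/[C:8](=[N:6]/C1OCCO1)[O:1][C:9](C)=[O:7]`. What is new? C8-O1 forms, joining the central carbon of the carbodiimide to the carbonyl oxygen of the acid, and N10-H7 forms on the methyl-bearing nitrogen. What is gone? O7-H7 breaks. Which drawn bond orders change as well? N10-C8 drops to a single bond, O1-C9 drops to a single bond, and C9-O7 rises to a double bond. Which oxygen does what? The oxygen that bonds to C8 is O1, and the oxygen that gives up H7 is O7, two different atoms of the acid. Everything here is at B3LYP-D3(BJ)/def2-SVP in the gas phase, the geometries and harmonic frequencies too; throughout this class two molecules become one; each reaction energy is the difference between the separate, relaxed molecules of the two sides: what the product side has, less what the reactant side has; each species counts as an ideal gas at 1 atm, 298.15 K. The correction of this step is +17.0 kcal/mol: its reaction energy is -23.3 kcal/mol in electronic energy and -6.3 kcal/mol in free energy. By itself the entropy term is +15.0 kcal/mol: of two molecules' translation and rotation only one molecule's is left in the product; the rest of the correction, +2.0 kcal/mol, is zero-point energy and thermal enthalpy. Class aside, over 22,021 computed steps in which two molecules become one, none larger than 28 non-hydrogen atoms, the median correction is +18.1 kcal/mol, four in five from +16.1 kcal/mol to +19.7 kcal/mol; where no class is known, add 18.1 kcal/mol to the electronic reaction energy and keep a margin of 2.0 kcal/mol. That margin comes from the classes counted, most of them cycloadditions, and does not hold for every class: many steps that join two molecules add only about 15 kcal/mol. Narrowed to this class (49 counted steps) the median correction is +15.1 kcal/mol and four in five fall between +14.5 kcal/mol and +16.5 kcal/mol; this step lies over that range. For a further step of the class: add 15.1 kcal/mol to its electronic reaction energy to obtain the one in free energy; margin 1.4 kcal/mol, as far as that range reaches from the median; a margin here is on the correction alone, not on the reaction energy's own accuracy. For this step the count of molecules alone leads to -5.2 kcal/mol, the calculation to -6.3 kcal/mol: a gap of 1.1 kcal/mol, inside the count's margin of 2.0 kcal/mol. The class's rule, worked likewise: -23.3 kcal/mol plus 15.1 kcal/mol gives -8.2 kcal/mol, 1.9 kcal/mol from the computed -6.3 kcal/mol, outside the class's margin of 1.4 kcal/mol; on this step the rule by the count of molecules is the closer of the two.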